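The carbons and oxygens of the bonds to be made and broken all carry atom labels in the reaction as drawn: `[CH3:5][OH:1].CC(C)[CH:8]=[O:4]>>[CH2:5]=[O:1].CC(C)[CH2:8][OH:4]`. The step drawn here, read from left to right, is an uncatalysed transfer of two hydrogens from an alcohol to a carbonyl group. Two bonds form, H5-C8 and H1-O4, and two break, H5-C5 and O1-H1.

The alcohol is methanol, `[CH3:5][OH:1]`. C5 is its one carbon and bears three hydrogens, of which H5 is the one that moves; the other two stay on C5 throughout the drawing. O1 joins C5 by a single bond and bears H1. The carbonyl partner is isobutyraldehyde, `CC(C)[CH:8]=[O:4]`. C8 is the aldehyde carbon, double-bonded to O4, and it bears one hydrogen of its own and an isopropyl group. O4 bears nothing else.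

The two hydrogens that change hands sit on neighbouring atoms of methanol, C5 and O1, and they arrive on neighbouring atoms of the aldehyde, C8 and O4. H5 passes from carbon to carbon, and H1 passes from oxygen to oxygen. The drawing holds two neutral molecules and nothing else: it has no metal, no acid or base, and no ring. The isopropyl group keeps all its bonds, and the two carbons C5 and C8 stay unconnected by any new bond to each other.

Methanol ends as formaldehyde, `[CH2:5]=[O:1]`, where C5-O1 rises to a double bond and C5 bears two hydrogens. The aldehyde ends as isobutanol, `CC(C)[CH2:8][OH:4]`, where C8-O4 drops to a single bond, C8 has gained H5 and O4 bears the former H1.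

On geometries from B3LYP-D3(BJ)/def2-SVP throughout: electronic energies in the gas phase, with barriers from the separated molecules. The barrier of this step: 22.3 kcal/mol at B3LYP-D3(BJ)/def2-SVP; 30.5 kcal/mol at ωB97M-V/def2-TZVP; the move, +8.2 kcal/mol. Among the 51 steps of its class computed alike the median move is +9.0 kcal/mol; between +8.6 kcal/mol and +10.0 kcal/mol lie eight of ten: this step lies under the lower end of that span. What to allow for on a next step of this class computed alike: 1.0 kcal/mol around the barrier at B3LYP-D3(BJ)/def2-SVP with the class's median added, as in eight of ten or more of these steps. For this step the sum is 31.3 kcal/mol and the barrier at ωB97M-V/def2-TZVP 30.5 kcal/mol: 0.8 kcal/mol apart, within the allowance; the allowance is the longer of the span's two sides, so a step beyond the span's nearer end can still lie within the allowance; with nothing added the two barriers lie 8.2 kcal/mol apart; this step is itself among the 51 steps counted.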